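Start with what the drawing gives. `Fc1ccc([C:1]#[N+:3][CH2-:7])cc1` carries a para-fluorophenyl group on C1, and C1 is bonded to N3, which holds the formal positive charge. At the other end of that chain sits C7, a methylene carbon with the formal negative charge and no other group on it. The alkyne `Fc1ccc([C:2]#[CH:4])cc1` brings a second para-fluorophenyl group, on C2, and its other carbon, C4, carries one hydrogen and nothing else. So the chain has two ends ready to bond, C1 and C7, and the alkyne has two carbons to offer them, one with an aryl group and one without. Two bonds form, and each product holds a five-membered ring. What stays open is the pairing: which end goes to which alkyne carbon?

One pairing is the substituted carbon at substituted carbon path, drawn as `Fc1ccc([C:1]#[N+:3][CH2-:7])cc1.Fc1ccc([C:2]#[CH:4])cc1>>Fc1ccc([C:1]2=[N:3][CH2:7][CH:4]=[C:2]2c2ccc(F)cc2)cc1`. Here C1-C2 forms and C7-C4 forms, and the product has C1 and C2 as ring neighbours, each with its fluorophenyl group. Read round the ring from N3, the atoms run N3, C7, C4, C2, C1. The other pairing is the substituted carbon at unsubstituted carbon path, drawn as `Fc1ccc([C:1]#[N+:3][CH2-:7])cc1.Fc1ccc([C:2]#[CH:4])cc1>>Fc1ccc([C:1]2=[N:3][CH2:7][C:2](c3ccc(F)cc3)=[CH:4]2)cc1`. Here C1-C4 forms and C7-C2 forms, and the ring runs N3, C7, C2, C4, C1, with C4 between the two carbons that bear aryl groups. In both products the triple bond C2-C4 of the alkyne is drawn as a double bond, as is the triple bond C1-N3 of the chain; C7 stays a methylene carbon, and C4 keeps its hydrogen. The two products are isomers, and only the placing of the aryl groups differs.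

Now the questions for the two transition states. By bond order is meant the Wiberg bond order in the IAO basis, at B3LYP-D3(BJ)/def2-SVP, and that measure stands beside the distance for each new bond. How long is each new bond at its transition state, and how far has it come? Which pairing has the smaller barrier, and by how much?

Begin with the substituted carbon at substituted carbon path. Its transition state shows lengths of 2.55 Å for C1-C2 and 2.38 Å for C7-C4 at the transition state of the substituted carbon at substituted carbon path. There, C1-C2 has covered 16% of the way to its product bond order, and C7-C4 has covered 23% of the way to its product bond order.

Now the substituted carbon at unsubstituted carbon path, where the two alkyne carbons swap partners. Its transition state shows lengths of 2.36 Å for C1-C4 and 2.60 Å for C7-C2 at the transition state of the substituted carbon at unsubstituted carbon path. There, C1-C4 has covered 21% of the way to its product bond order, and C7-C2 has covered 16% of the way to its product bond order.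

Where do these two structures stand along their paths? The transition state is early in both paths.

Then the energy of each structure. The level here is ωB97M-V/def2-TZVP//B3LYP-D3(BJ)/def2-SVP in the gas phase and the kind of energy electronic energy, save where another is named; a barrier is measured from the separated molecules. The two paths share their starting molecules, and going from the substituted carbon at unsubstituted carbon path to the substituted carbon at substituted carbon path lowers the barrier in electronic energy above the separated molecules at ωB97M-V/def2-TZVP//B3LYP-D3(BJ)/def2-SVP in the gas phase by 2.1 kcal/mol, from 8.7 kcal/mol to 6.6 kcal/mol. On the pairing, the substituted carbon at substituted carbon path is favoured over the substituted carbon at unsubstituted carbon path, of the paths computed.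

Back to the structures: which new bond is the shorter at each transition state, the one to C4 or the one to C2? C7-C4 at the transition state of the substituted carbon at substituted carbon path, 2.38 Å, is shorter than C1-C2, 2.55 Å. And on the other pairing, C1-C4 at the transition state of the substituted carbon at unsubstituted carbon path, 2.36 Å, is shorter than C7-C2, 2.60 Å.

And the products, the two ring isomers? The reaction energy in electronic energy between the separate, relaxed molecules of the two sides at ωB97M-V/def2-TZVP//B3LYP-D3(BJ)/def2-SVP in the gas phase on the substituted carbon at substituted carbon path, -94.8 kcal/mol, is higher than that on the substituted carbon at unsubstituted carbon path, -96.7 kcal/mol.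

The method used for the geometries gives a second pair of barriers, and the barrier in electronic energy above the separated molecules at B3LYP-D3(BJ)/def2-SVP in the gas phase on the substituted carbon at unsubstituted carbon path, 5.2 kcal/mol, is higher than that on the substituted carbon at substituted carbon path, 3.3 kcal/mol.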